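Which groups sit at the reacting atoms? Read off the drawing, an acetyl group and a methylsulfonyl group stand right beside them: `CC(=O)[CH:6]=[N+:1]=[N-:9].CS(=O)(=O)[C:4](C)=[CH2:8]>>CC(=O)[C@@H:6]1[N:1]=[N:9][C@@:4](C)(S(C)(=O)=O)[CH2:8]1`.

The step drawn here, read from left to right, is a 1,3-dipolar cycloaddition of a diazo compound to an alkene.

Which atoms of the diazo compound take part? C6 is the carbon of the diazo unit. It bears one hydrogen and the acetyl group, whose carbonyl carbon is bonded directly to C6. N1 is the central nitrogen, with the formal plus charge. N9 is the terminal nitrogen, with the formal minus charge. Neither nitrogen carries any group of its own.

And which atoms of the alkene? C8 is its methylene end, with two hydrogens and no other group. C4 is the inner carbon, and it has no hydrogen. It bears a methyl group and the methylsulfonyl group, which is attached through sulfur; that sulfur carries two oxygens and a second methyl group. Of the two carbons that meet the new partner, then, C4 holds two groups and C8 none.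

Which bonds are new? Two bonds form: C6-C8 and N9-C4. The carbon with the acetyl group joins the methylene end, and the terminal nitrogen joins the carbon with the methyl and methylsulfonyl groups.

What becomes of the bonds already there? No bond breaks. C6-N1 drops to a single bond, and C8-C4 drops to a single bond. N1-N9 is drawn as a double bond on both sides of the arrow. The formal charges on N1 and N9 are gone from the drawn product.

What does the product hold at these atoms? A ring runs through C6, N1, N9, C4 and C8. C6 keeps its hydrogen and its acetyl group, C4 keeps its methyl and methylsulfonyl groups, and C8 is a ring methylene between them. Both C6 and C4 are drawn as stereocentres.

What joins these atoms on the path between the two ends? At the saddle point, the five reacting atoms C6, N1, N9, C4 and C8 form a ring, and the acetyl group's carbonyl is turned s-trans to the C6-N1 bond. How far have C6-C8 and N9-C4 come there?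

Energies are electronic, at B3LYP-D3(BJ)/def2-SVP in the gas phase, counted from the complex of the two partners; how far a bond has come means the share made of its change in Wiberg bond order between the path's two ends. 21.5 kcal/mol is the barrier, -16.0 kcal/mol the reaction energy. The saddle point has C6-C8 at 2.12 Å (bond order 0.42) and N9-C4 at 2.28 Å (bond order 0.30). The 657 steps of its class, computed alike, have a median of 34% for how far the two forming bonds have come at the saddle point, and eight of ten lie between 27% and 39%; here it is 37% on the mean: this step lies inside that span. Halved at the median of their reaction energies, -23.3 kcal/mol, these steps show a median of 32% at the saddle points of the more downhill half and of 37% in the other half: in this class the bonds have come less far at the saddle points of the more downhill steps; this step is of the less downhill half. Three classes, computed alike and ordered by their median reaction energies, each with that median and, behind it, the median of how far the bonds have come at its saddle points: 46 steps of the kind a 1,3-dipolar cycloaddition of a nitrile ylide to an alkyne: -91.5 kcal/mol, 16%; this step's own class, 657 steps: -23.3 kcal/mol, 34%; 90 steps of the kind a retro-Diels-Alder loss of an alkyne from a 7-oxanorbornadiene to a furan: +11.2 kcal/mol, 60%. Within 7 points of the median of this step's class: there lie eight of ten or more of its steps, and so much a next step of the class has to allow for; less far the more downhill that next step is. For steps of this kind the more reliable ωB97M-V/def2-TZVP puts the reaction energy about 8 kcal/mol lower than B3LYP-D3(BJ)/def2-SVP does, which would make it about -24 kcal/mol for this step. At ωB97M-V/def2-TZVP the median reaction energy for this step's class would be about -31 kcal/mol in place of -23.3 kcal/mol.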